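`C[N+:5](C)([O-:2])[C@H:7]1CC[CH2:8]1`

Let us put the four reactants on the board side by side and look at what sits around the reacting atoms. Each has a nitrogen, N5, that carries two methyl groups, the oxygen O2 and the carbon C7. N5 bears the formal positive charge and O2 the negative one. Beside C7 stands C8, and C8 carries the hydrogen H8 that we are going to follow. We write the cyclobutyl case out in full, with its labels, as `C[N+:5](C)([O-:2])[C@H:7]1CC[CH2:8]1>>C[N:5](C)[OH:2].C1C[CH:8]=[CH:7]1`.

The change is the same in all four. H8-O2 forms, H8-C8 breaks, C7-N5 breaks, and C8-C7 rises to a double bond. Every member gives `CN(C)O` and an alkene.

What differs sits on C8 or around it. In the 3-chloropropyl member, `C[N+:5](C)([O-:2])[CH2:7][CH2:8]CCl`, C7 is a methylene and C8 carries a chloromethyl group. In the 3,3,3-trifluoropropyl member, `C[N+:5](C)([O-:2])[CH2:7][CH2:8]C(F)(F)F`, C7 is again a methylene and the trifluoromethyl group stands directly on C8. In the but-3-enyl member, `C=C[CH2:8][CH2:7][N+:5](C)(C)[O-:2]`, C8 carries a vinyl group, and the alkene that comes off is the diene `C=C[CH:8]=[CH2:7]`. The cyclobutyl member `C[N+:5](C)([O-:2])[CH:7]1CC[CH2:8]1` has a ring of four carbons, and its alkene is `[CH:8]1=[CH:7]CC1`. C7 and C8 both belong to that ring. That gives us two groups on the board: three open chains with a group on C8, and one ring that holds both reacting carbons. Within the chains, two members put halogens near C8 and the third puts a carbon-carbon double bond beside it.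

How high is the climb in each? Before any number, let us retell a forecast made from the drawings alone. The forecaster reasoned that negative charge would gather on C8 at the transition state. It thought that anything making H8 more acidic should lower the barrier and that anything stabilising the new double bond should lower it too. A vinyl group on C8 should spread that charge, and the diene product should also gain from its conjugation. The forecaster expected that the but-3-enyl member would have the lowest barrier. The trifluoromethyl group should make H8 markedly more acidic, and the forecaster judged that this would put the 3,3,3-trifluoropropyl member next. The forecaster reasoned that the chlorine would act through one more bond (a mistake, since it is the same number of bonds from C8 as the fluorines are) and that its pull would be weaker, and that the 3-chloropropyl member should then come above the trifluoro case. A double bond going into the four-membered ring should cost the cyclobutyl member energy. The forecaster reasoned that C8 would also get no electronic help there, and it expected that this member would have the highest barrier.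

Time for the calculation. Barriers are counted from the reactant at its lowest located minimum; unless something else is named they are given in electronic energy, in the gas phase, at ωB97M-V/def2-TZVP//B3LYP-D3(BJ)/def2-SVP. On the ordering of the four, the blind forecast that the barriers would rise in the order the but-3-enyl member, the 3,3,3-trifluoropropyl member, the 3-chloropropyl member and the cyclobutyl member does not hold: in rising order of the barrier in electronic energy above the reactant at its lowest located minimum at ωB97M-V/def2-TZVP//B3LYP-D3(BJ)/def2-SVP in the gas phase: the 3,3,3-trifluoropropyl member, 21.1 kcal/mol; the but-3-enyl member, 24.1 kcal/mol; the 3-chloropropyl member, 25.3 kcal/mol; the cyclobutyl member, 34.6 kcal/mol. The calculation leaves us with a range of 13.5 kcal/mol between the lowest and the highest value of the barrier in electronic energy above the reactant at its lowest located minimum at ωB97M-V/def2-TZVP//B3LYP-D3(BJ)/def2-SVP in the gas phase in the series.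

What else changes from member to member? We take one quantity at a time, and the reaction energy goes on the board now. In rising order of the reaction energy in electronic energy between the separate, relaxed molecules of the two sides at ωB97M-V/def2-TZVP//B3LYP-D3(BJ)/def2-SVP in the gas phase: the but-3-enyl member, 3.7 kcal/mol; the 3-chloropropyl member, 8.1 kcal/mol; the 3,3,3-trifluoropropyl member, 10.2 kcal/mol; the cyclobutyl member, 15.4 kcal/mol. Does the reaction energy go along with the barrier here? Among the four members, in four of the six pairs that differ in both, the lower barrier in electronic energy above the reactant at its lowest located minimum at ωB97M-V/def2-TZVP//B3LYP-D3(BJ)/def2-SVP in the gas phase goes with the lower reaction energy between the separate, relaxed molecules of the two sides, in the other two with the higher: the two do not go one way together.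

Now we move to the saddle point itself, where three bond distances are there to read. We begin with H8-C8. In rising order of the length of H8-C8 at the transition state: the but-3-enyl member, 1.35 Å, and the cyclobutyl member, 1.36 Å, about the same; the 3-chloropropyl member, 1.40 Å; the 3,3,3-trifluoropropyl member, 1.45 Å. Does the barrier go along with this distance? Among the four members, in four of the five pairs that differ in both, the lower barrier in electronic energy above the reactant at its lowest located minimum at ωB97M-V/def2-TZVP//B3LYP-D3(BJ)/def2-SVP in the gas phase goes with the longer H8-C8 distance at the transition state, in the other one with the shorter; in one further pair the barrier differs though that distance does not.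

Now C7-N5. In rising order of the length of C7-N5 at the transition state: the 3,3,3-trifluoropropyl member, 1.87 Å; the but-3-enyl member, 1.94 Å, and the 3-chloropropyl member, 1.97 Å, about the same; the cyclobutyl member, 2.10 Å. Does the barrier go along with this distance too? Among the four members, in every pair that differs in both, the lower barrier in electronic energy above the reactant at its lowest located minimum at ωB97M-V/def2-TZVP//B3LYP-D3(BJ)/def2-SVP in the gas phase goes with the shorter C7-N5 distance at the transition state; in one further pair the barrier differs though that distance does not.

One distance remains on our list, the one to oxygen. The optimised structures have an H8-O2 distance of 1.18 Å at the transition state of the 3,3,3-trifluoropropyl member and an H8-O2 distance of 1.22 Å at the transition state of the 3-chloropropyl member. The remaining two members come with an H8-O2 distance of 1.24 Å at the transition state of the cyclobutyl member and an H8-O2 distance of 1.27 Å at the transition state of the but-3-enyl member.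

How far has each bond come, and how evenly? Bond orders are Wiberg bond orders in the IAO basis, at B3LYP-D3(BJ)/def2-SVP. The transition state is central in all four members. For the evenness of the three changes, in rising order of the synchronicity at the transition state: the 3,3,3-trifluoropropyl member, 0.89; the 3-chloropropyl member, 0.95, and the but-3-enyl member, 0.96, and the cyclobutyl member, 0.97, about the same.

Let us walk along the board member by member. The three forming and breaking bonds have made 54% of their change in bond order on average at the transition state of the cyclobutyl member, and at the transition state of the cyclobutyl member, H8-O2, H8-C8 and C7-N5 are about equally far along. The three forming and breaking bonds have made 53% of their change in bond order on average at the transition state of the 3-chloropropyl member, and at the transition state of the 3-chloropropyl member, H8-C8 and H8-O2 are about equally far along. The three forming and breaking bonds have made 48% of their change in bond order on average at the transition state of the but-3-enyl member, and at the transition state of the but-3-enyl member, H8-C8 and H8-O2 are about equally far along. The three forming and breaking bonds have made 52% of their change in bond order on average at the transition state of the 3,3,3-trifluoropropyl member. At the transition state of the 3,3,3-trifluoropropyl member, H8-C8 and H8-O2 are about equally far along, and at the transition state of the 3,3,3-trifluoropropyl member, H8-C8 is further along than C7-N5. H8-O2 is further along than C7-N5 at the transition state of the 3,3,3-trifluoropropyl member.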